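`CC(=O)[N-:8]/[N+:3](C)=[N:4]/C.C/[CH:1]=[CH:6]/OC(F)(F)F>>CC(=O)[N:8]1[N:3](C)[N:4](C)[C@@H:6](OC(F)(F)F)[C@@H:1]1C`

`C/[N:4]=[N+:3](\C)[N-:8]C(=O)C(F)(F)F.C/[CH:1]=[CH:6]/OC(F)(F)F>>C[N:4]1[N:3](C)[N:8](C(=O)C(F)(F)F)[C@H:1](C)[C@H:6]1OC(F)(F)F`

As drawn, from left to right, either reaction is a 1,3-dipolar cycloaddition of an azimine to an alkene.

Same in both reactions: the alkene and the three-nitrogen chain. The alkene carries a methyl group on C1 and a trifluoromethoxy group on C6, and these two groups are drawn trans across the double bond. The azimine is a chain N4, N3, N8 with N3 in the middle. N4 bears a methyl group and is double-bonded to N3. N3 bears a methyl group and a formal positive charge. N8 bears the formal negative charge and an acyl group.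

Two bonds form in each reaction: N4-C6 and N8-C1. No bond is drawn as breaking. C6-C1 drops to a single bond, and N4-N3 drops to a single bond. The formal charges on N3 and N8 are gone in the product.

The one changed group is the acyl group on N8: acetyl in the acetyl member, trifluoroacetyl in the trifluoroacetyl member. Its carbonyl carbon is bonded directly to N8, an atom that gains a new bond, so the change sits on a reacting atom. The carbonyl carbon's other substituent is a methyl group in the acetyl member and a trifluoromethyl group in the trifluoroacetyl member.

Each product is a neutral, saturated five-membered ring of N8, N3, N4, C6 and C1. Methyl groups stand on N3, N4 and C1, the trifluoromethoxy group on C6, and the member's own acyl group stays on N8.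

A gap is called only where it is larger than 1.0 kcal/mol; both members' barriers are counted from the separated molecules; one set of geometries, from B3LYP-D3(BJ)/def2-SVP, serves both levels; electronic energy and the gas phase hold for every barrier here. The members are compared by their endo transition states, and the exo ones are left out. Endo and exo go by the alkene's methyl group here, and not by its ether group.

At B3LYP-D3(BJ)/def2-SVP the barrier is 8.7 kcal/mol for the acetyl member and 6.8 kcal/mol for the trifluoroacetyl member, a gap of 1.9 kcal/mol with the trifluoroacetyl member as the lower.

For the acetyl member the barrier at ωB97M-V/def2-TZVP is 16.9 kcal/mol, for the trifluoroacetyl member it is 15.5 kcal/mol; between the two lies a gap of 1.4 kcal/mol, the trifluoroacetyl member being the lower.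

The acetyl member's barrier moves by +8.2 kcal/mol from B3LYP-D3(BJ)/def2-SVP to ωB97M-V/def2-TZVP, the trifluoroacetyl member's by +8.7 kcal/mol: the gap (the trifluoroacetyl member's barrier less the acetyl member's) goes from -1.9 kcal/mol to -1.4 kcal/mol and so moves by 0.5 kcal/mol.

Across 189 counted pairs of 162 reactions in this class, by size, the median move is 7.7 kcal/mol for a barrier and 0.8 kcal/mol for a gap, and eight gaps of ten move by 1.4 kcal/mol or less; 117 of the pairs have a gap that is called at B3LYP-D3(BJ)/def2-SVP: at ωB97M-V/def2-TZVP the order is kept in 91 of these, turned round in none and too close to call in 26; the count holds this pair too.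

Turning to a further pair of the class, the estimate of the gap at ωB97M-V/def2-TZVP is the gap at B3LYP-D3(BJ)/def2-SVP, to within 1.4 kcal/mol in eight cases of ten; the barriers themselves move at least twice as far: 7.7 kcal/mol in the median against 0.8 kcal/mol; these numbers leave aside how near either level comes to the truth.

Here the gap moves by 0.5 kcal/mol and so lies within the 1.4 kcal/mol that eight of ten keep; the trifluoroacetyl member has the lower barrier at B3LYP-D3(BJ)/def2-SVP and at ωB97M-V/def2-TZVP alike: the order holds.

How often such an estimate holds was counted on some computed cases of the class; for further cases it may hold less often.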